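I begin with what the forecaster could see. It had the two drawn structures, the list of bonds that change, the level and the medium. It had no number from any calculation.

The reaction is `C=[C:6]=[C:1](C)[CH:4](N)[CH:8]=O>>C=[C:6]([CH:8]=O)/[C:1](C)=[CH:4]\N`. I read it off the drawing. In the reactant, C4 carries the amino group and the formyl carbon C8. C1 carries a methyl group and is doubly bonded to C6. In the product, C8 is bonded to C6. So C6-C8 forms and C8-C4 breaks. C1-C4 rises to a double bond. C6-C1 drops to a single bond. The reacting atoms C6, C1, C4 and C8 make a ring of four at the saddle point.

Now the forecast. The forecaster pictured C8 bridging C4 and C6, and it expected both bonds to C8 to be stretched beyond a normal single bond. It expected C6-C8 to be the longer of the two. The forecaster reasoned that a thermal shift of a carbon across a four-membered arrangement should be difficult. It thought the amino group on C4 would ease the loosening of C8-C4. It also thought the product should be the more stable side, and that this would bring the barrier down. The forecaster judged that the transition state would be central.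

Next I take the geometry. At the saddle point the calculation gives lengths of 2.09 Å for C6-C8 and 2.08 Å for C8-C4 at the transition state.

I want bond orders too, and they need a definition: charges are IAO charges and bond orders are Wiberg bond orders in the IAO basis, at B3LYP-D3(BJ)/def2-SVP on the data set's geometries. For the two bonds to C8 the calculation gives a bond order of 0.38 for C6-C8 at the transition state and a bond order of 0.34 for C8-C4. On how far each has come: C6-C8 has made 35% of its change in bond order, and C8-C4 has made 65% of its change in bond order. On the pair as a whole: the two forming and breaking bonds have made 50% of their change in bond order on average. For the two bonds at C1 the calculation gives a bond order of 1.20 for C1-C4 and a bond order of 1.23 for C6-C1.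

Now I need energies. A word on convention: energies are given in electronic energy at B3LYP-D3/TZVP in the gas phase, unless something else is named, and a barrier is counted from the reactant as the data set optimised it on its own. The energies are the RGD1 data set's own, at B3LYP-D3/TZVP; the set assigned the saddle point to this reaction with a trained classifier and reports no path followed from it at a DFT level; bond orders and charges are ours, at B3LYP-D3(BJ)/def2-SVP on the data set's geometries.

How high is the climb? The calculation gives a barrier of 49.5 kcal/mol in electronic energy at B3LYP-D3/TZVP in the gas phase (above the reactant as the data set optimised it on its own). Between the two sides it gives a reaction energy of -19.1 kcal/mol in electronic energy at B3LYP-D3/TZVP in the gas phase (between the molecules of the two sides, each as the data set optimised it on its own). For the way back it gives a reverse barrier of 68.6 kcal/mol in electronic energy at B3LYP-D3/TZVP in the gas phase (above the product as the data set optimised it on its own).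

I go through the guesses one at a time. On the new bond: the blind forecast of 2.25 Å for C6-C8 at the transition state came out 0.16 Å too long. On the old bond: the forecast of 2.10 Å for C8-C4 came out 0.02 Å too long, which counts as a hit. On the look of the saddle point: the blind forecast that the transition state would be central holds: the saddle point is central. On the height: the blind forecast of 33.0 kcal/mol for the barrier in electronic energy at B3LYP-D3/TZVP in the gas phase (above the reactant as the data set optimised it on its own) came out 16.5 kcal/mol too low.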